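I take the reaction as drawn: `C1[C@]2(C(=O)OCCCCCCCC)[C@H]3C[CH2:2][C@H](C[C@H]3CC1)C2.c1cccc2C(=O)[N:8](C(c12)=O)[O:3]>>C(CCCCCCOC(=O)[C@@]12CCC[C@@H]3C[C@@H]([CH:2]C[C@H]13)C2)C.[OH:3][N:8]1C(c2ccccc2C1=O)=O`. The forecaster thought the oxygen radical of the phthalimide oxyl should take H2 from C2, a secondary ring methylene carbon. This is a hydrogen atom transfer to the phthalimide N-oxyl radical. The forecaster was shown the drawings, the changing bonds, the method and what was asked, but no number.

I read the drawing myself. C2-H2 breaks and H2-O3 forms. O3 sits on N8 on both sides of the arrow.

Now I follow the forecaster's reasoning, one step at a time. The forecaster reasoned that C2 would carry only alkyl neighbours. It judged that the ester group would sit several bonds away. It expected no stabilising help from that group, only a weak polar pull. The forecaster concluded that the radical at C2 would be an ordinary secondary alkyl radical.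

Next comes the balance of bonds. The forecaster argued that the new oxygen-hydrogen bond would be weaker than the carbon-hydrogen bond lost, so the step should run uphill. It reasoned that the electrophilic oxyl would gain some polar stabilisation at the transition state. Even so, the barrier should exceed the endothermicity by an intrinsic amount.

The forecaster inferred that an uphill step should have a somewhat late transition state. H2 should sit past the midpoint and closer to O3. It guessed one value for the barrier and one length for each of the two bonds.

I note those commitments and turn to the energies. Gas-phase electronic energy is meant, measured from the complex of the two partners. The source of both energies and geometries is OrbMol v2, which is a neural network potential. The potential imitates ωB97M-V with def2-TZVPD. A small network trained on similar steps at the potential's target DFT level corrected each electronic energy.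

The calculation puts the step at a 13.5 kcal/mol reaction energy from one end of the path to the other, where the products stay together as one complex. The climb comes out as an activation barrier of 21.1 kcal/mol. The blind guess of 15.0 kcal/mol for the barrier lay 6.1 kcal/mol too low. The start is one located arrangement of the partners, in one conformer, which need not be the lowest.

Now the geometry, one bond at a time. I begin on the imide side, with the bond that joins O3 to its nitrogen. There I read N8-O3 at 1.25 Å at the reactant end of the path, N8-O3 at 1.32 Å in the transition state and N8-O3 at 1.36 Å in the path's last minimum.

The bond that breaks is my next question. I read C2-H2 at 1.09 Å at the reactant end. Beside it stands C2-H2 at 1.31 Å in the transition structure. The guess of 1.32 Å for C2-H2 lay 0.01 Å too long.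

The bond that forms is my final question. I read H2-O3 at 0.98 Å at the product end. Beside it stands H2-O3 at 1.24 Å at the saddle. The guess of 1.18 Å for H2-O3 lay 0.06 Å too short. Zero-point energy is left out of the electronic energies, and a hydrogen moves in this step.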